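Student: What actually happens to the ring in `N#C[C@@H:2]1[C:3](=O)[CH:8]=[C:4]1c1ccccc1>>N#C/[CH:2]=[C:4](\c1ccccc1)[CH:8]=[C:3]=O`, and what does the step cost?

Tutor: Start with the bonds. C3-C2 is the one that has to break, and as drawn no new bond forms between any two atoms. Everything else is a change of bond type among atoms that stay joined. On the left, C8-C4 is the double bond; on the right, C8-C4 drops to a single bond. C3-C8 rises to a double bond, and C4-C2 rises to a double bond. C3 keeps its oxygen, so on the right C3 carries two double bonds, one to oxygen and one to C8.

The step drawn here, read from left to right, is an electrocyclic ring opening of a cyclobutenone to a vinylketene.

Now look at what sits on the reacting atoms. The reactant is a four-membered ring, and the product is an open chain. C3, one end of the breaking bond, is the carbonyl carbon. C2, the other end, carries the cyano group and a hydrogen. The phenyl group stands on C4, the neighbour of C2, and C8 carries a hydrogen.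

That leaves several open questions. How long is C3-C2 at the transition state? How far have the neighbouring bonds moved by then? Does charge gather on either end of the breaking bond? How high is the climb, and where does the step end?

Take the distance. The optimised structures have a C3-C2 distance of 1.60 Å at the reactant end of the path and a C3-C2 distance of 2.13 Å at the transition state.

To follow the change in bonding, we need one definition: by bond order is meant the Wiberg bond order in the IAO basis, by charge the IAO charge, at B3LYP-D3(BJ)/def2-SVP. The breaking bond shows a bond order of 0.38 for C3-C2 at the transition state. C3-C2 has made 58% of its change in bond order. The neighbouring bonds carry a bond order of 1.32 for C3-C8, a bond order of 1.19 for C4-C2 and a bond order of 1.40 for C8-C4. The transition state is central, and along the path the bonds change in one stage.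

Next, the two ends of the breaking bond. The calculation begins with C2 with a charge of -0.21 e at the reactant end of the path and C3 with a charge of 0.38 e. The saddle point has C2 with a charge of -0.30 e at the transition state and C3 with a charge of 0.42 e.

Only now do we come to the energy. Unless the sentence names something else, read every energy as electronic energy at ωB97X-D/def2-SVP on geometries from B3LYP-D3(BJ)/def2-SVP in the gas phase and every barrier as measured from the minimum at the reactant end of the path. The climb to the saddle point comes out as a 23.4 kcal/mol barrier at ωB97X-D/def2-SVP//B3LYP-D3(BJ)/def2-SVP in the gas phase, in electronic energy, above the minimum at the reactant end of the path.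

And where does the step end? The open chain comes out with a reaction energy of 1.0 kcal/mol at ωB97X-D/def2-SVP//B3LYP-D3(BJ)/def2-SVP in the gas phase, in electronic energy, between the minima at the two ends of the path.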